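In the reaction as drawn, `CC[S@:3](=O)C(OC)OC.C[C:8](=[O:5])[O:7][OH:4]>>CC[S@:3](=O)(C(OC)OC)=[O:4].C[C:8]([OH:5])=[O:7]`, S3 of the sulfoxide `CC[S@:3](=O)C(OC)OC` bears an ethyl group, a doubly bonded oxygen and a carbon that carries two methoxy groups and one hydrogen. In the peracid `C[C:8](=[O:5])[O:7][OH:4]`, O4 bears H4 and is joined to O7; O7 is joined to C8, which also bears a methyl group and the doubly bonded O5. As drawn, from left to right, this step is an oxidation of a sulfoxide to a sulfone by a peracid. The barrier is computed for the neutral sulfoxide and the neutral peracid in the gas phase, so it gives no rate, and this step alone does not show how a sulfoxide compares with its sulfide. The oxygen transferred to sulfur is O4, the peroxide oxygen that bears H4: S3-O4 forms and O4-O7 breaks. The hydrogen changes oxygen atoms within the peracid: O4-H4 breaks and H4-O5 forms. At C8, C8-O5 drops to a single bond and O7-C8 rises to a double bond. S3 now bears O4 as a second doubly bonded oxygen, and the carboxylic acid carries the former H4 on O5. Barriers from the separated molecules, in electronic energy, in the gas phase, on geometries optimised at B3LYP-D3(BJ)/def2-SVP. This step's barrier reads 4.0 kcal/mol at B3LYP-D3(BJ)/def2-SVP and 18.7 kcal/mol at ωB97M-V/def2-TZVP, a move by +14.7 kcal/mol. Among the 44 steps of its class computed alike the median move is +11.9 kcal/mol; between +11.0 kcal/mol and +13.0 kcal/mol lie eight of ten: this step lies over the upper end of that span. For a next step computed alike expect the barrier at ωB97M-V/def2-TZVP within 1.1 kcal/mol of its barrier at B3LYP-D3(BJ)/def2-SVP plus the class's median: in the class itself that held for eight of ten or more of the steps. If nothing is added, this step's barrier at B3LYP-D3(BJ)/def2-SVP is 14.7 kcal/mol off the one at ωB97M-V/def2-TZVP; the sum with the median, 15.9 kcal/mol, is 2.8 kcal/mol off, outside the allowance. This step belongs to the 44 steps counted.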